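The forecaster could see the two structures, the bonds that change, the level and the medium, and it could see no number from the calculation. The step as drawn is `COC(=O)[C:8]([C:4](C)=[CH2:2])=[CH2:5].FC[CH:3]=[O:9]>>COC(=O)[C:8]1=[C:4](C)[CH2:2][C@@H:3](CF)[O:9][CH2:5]1`. As drawn, from left to right, this step is a hetero-Diels-Alder reaction of a diene with a heterodienophile. Partner A is `[CH2:2]=[C:4](C)[C:8](=[CH2:5])C(=O)OC`, which bears C2, C4, C5 and C8, and partner B is `[O:9]=[CH:3]CF`, which bears C3 and O9.

Anyone can read the following off the drawing. Partner A has two methylene ends, C2 and C5, with a methyl group on C4 and an ester group on C8. Partner B is an aldehyde, with C3 as its carbonyl carbon, O9 as its oxygen and a fluoromethyl group on C3. C2 bonds to C3 and C5 bonds to O9, so two bonds form and a ring of six atoms closes, one of them oxygen. C4-C8 rises to a double bond, while C2-C4, C8-C5 and C3-O9 each drop to a single bond. The product keeps the ester group on C8 and the methyl group on C4.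

The forecaster reasoned that the ester group would drain electron density from the diene and make C5 the less nucleophilic end. The methyl group on C4 should push a little density toward C2. The forecaster judged that the fluoromethyl group would sharpen the electrophilic character of C3. It reasoned that both partners leaned electron-poor and that no strong pairing of donor and acceptor would lower the barrier. The forecaster inferred a fairly costly step from that poor match. C2 should meet C3 as the most nucleophilic carbon meeting the most electrophilic one. The forecaster expected that bond to be the tighter of the two and the C5-O9 bond to be noticeably longer. It expected a transition state standing midway along the path.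

How high is the climb? The setting, unless another is named: electronic energy, ωB97M-V/def2-TZVP//B3LYP-D3(BJ)/def2-SVP, the gas phase, with a barrier measured from the separated molecules. On the geometries optimised at B3LYP-D3(BJ)/def2-SVP, the saddle point's and those of the minima on both sides, the barrier in electronic energy above the separated molecules in the gas phase comes to 12.7 kcal/mol at B3LYP-D3(BJ)/def2-SVP, 17.9 kcal/mol at M06-2X/6-311+G(d,p), 15.5 kcal/mol at M06-2X/6-31G(d), 11.2 kcal/mol at PBE0-D3(BJ)/def2-SVP and 19.1 kcal/mol at ωB97M-V/def2-TZVP. The blind forecast of 27.5 kcal/mol for the barrier in electronic energy above the separated molecules at ωB97M-V/def2-TZVP//B3LYP-D3(BJ)/def2-SVP in the gas phase was 8.4 kcal/mol too high.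

Where does the energy at the saddle point go? The electronic distortion energy of partner B at B3LYP-D3(BJ)/def2-SVP in the gas phase, 12.0 kcal/mol, is smaller than that of partner A, 21.0 kcal/mol. Against that cost stands an electronic interaction energy of -20.2 kcal/mol between the two distorted partners at the transition state at B3LYP-D3(BJ)/def2-SVP in the gas phase. Looking past the saddle point to the end of the step, the calculation arrives at a reaction energy of -34.5 kcal/mol at ωB97M-V/def2-TZVP//B3LYP-D3(BJ)/def2-SVP in the gas phase, in electronic energy, between the separate, relaxed molecules of the two sides.

Next come the orbitals of the two partners. Here the gap from the HOMO of partner A to the LUMO of partner B at B3LYP-D3(BJ)/def2-SVP, 5.4 eV, is smaller than the gap from the HOMO of partner B to the LUMO of partner A at B3LYP-D3(BJ)/def2-SVP, 6.0 eV. Charge is the natural thing to ask about after that. Charges are IAO charges and bond orders are Wiberg bond orders in the IAO basis, at B3LYP-D3(BJ)/def2-SVP. Partner A has given up 0.20 e of charge at the transition state, and partner B has taken up 0.20 e of charge at the transition state.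

Now the geometry of the two new bonds. The finished ring has C2-C3 at 1.53 Å at the product end of the path and C5-O9 at 1.42 Å. The path has a single stage, and its transition state is the exo one, with the reacting atoms in a ring of six. At that saddle point the optimised structure has C2-C3 at 2.09 Å at the transition state. The forecast of 2.05 Å for C2-C3 was 0.04 Å too short, which counts as a hit. The oxygen end of the ring shows C5-O9 at 2.05 Å. The forecast of 2.45 Å for C5-O9 was 0.40 Å too long.

How far have the bonds come at this point? The saddle point carries a C2-C3 bond order of 0.42 and a C5-O9 bond order of 0.32. C2-C3 has made 42% of its change in bond order, and C5-O9 has made 34% of its change in bond order. On average the two forming bonds stand at 38% of their change in bond order. The blind forecast that the transition state would be central does not hold: the saddle point is early.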